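`CS(=O)(=O)[N:5]=[N+:9]=[N-:8].C[C:7]#[C:6]CO`

Start with what sits on the atoms that react. The azide is a chain of three nitrogens, N5, N9 and N8. N5 carries the methanesulfonyl group, N9 bears the formal positive charge, and N8 at the other end bears the formal negative charge and has no further substituent. The alkyne has its triple bond between C6 and C7. C7 carries a methyl group and C6 carries a hydroxymethyl group, so the two ends of the alkyne differ.

The reaction as drawn is `CS(=O)(=O)[N:5]=[N+:9]=[N-:8].C[C:7]#[C:6]CO>>CS(=O)(=O)[n:5]1[n:9][n:8][c:7](C)[c:6]1CO`. The step drawn here, read from left to right, is a 1,3-dipolar cycloaddition of an azide to an alkyne. Two bonds form, N5-C6 and N8-C7. Reading the labels, the nitrogen with the methanesulfonyl group ends up next to the carbon with the hydroxymethyl group, and the bare end of the azide ends up on the carbon with the methyl group. The product has a five-membered ring of three nitrogens and two carbons. The substituents stay where they were: methanesulfonyl on N5, hydroxymethyl on C6, methyl on C7. N5-N9, N9-N8 and C6-C7 are present on both sides of the arrow as well.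

That leaves the calculation to settle the height of the barrier, the place of the transition state on the path, and the energy of the step as a whole. From here on, unless the sentence names something else, read every energy as electronic energy at B3LYP-D3(BJ)/def2-SVP in the gas phase and every barrier as measured from the complex of the two partners. Throughout, charges are IAO charges and bond orders are Wiberg bond orders in the IAO basis.

Look at N5 and C6, and at N8 and C7. At 4% of the stretch of the path in which the bonds change, the electronic energy at B3LYP-D3(BJ)/def2-SVP in the gas phase is 13.9 kcal/mol above the complex of the two partners, with N5-C6 at 2.49 Å (bond order 0.07), N8-C7 at 2.47 Å (0.09).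

Where does the transition state lie? The transition state comes at 28% of the stretch of the path in which the bonds change. The two forming bonds have made 21% of their change in bond order at the transition state, on average: by that measure (under 40% early, over 60% late) it is early; where it lies on the way, in per cent of the stretch, is another measure.

How high is the climb to it? The calculation gives a barrier that comes to 18.8 kcal/mol in electronic energy above the complex of the two partners at B3LYP-D3(BJ)/def2-SVP in the gas phase. Beside it stands a barrier that comes to 23.0 kcal/mol in electronic energy above the complex of the two partners at ωB97M-V/def2-TZVP//B3LYP-D3(BJ)/def2-SVP in the gas phase.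

Which lengths do N5-C6 and N8-C7 reach at the close of the stretch? At 98% of the stretch of the path in which the bonds change, the electronic energy at B3LYP-D3(BJ)/def2-SVP in the gas phase is 39.7 kcal/mol below the complex of the two partners, with N5-C6 at 1.49 Å (bond order 1.10), N8-C7 at 1.39 Å (1.23). The path goes on beyond the point at 98% of that stretch: the energy there is still 19.1 kcal/mol above the minimum at the product end of the path. The step as a whole has a -58.8 kcal/mol reaction energy in electronic energy between the minima at the two ends of the path at B3LYP-D3(BJ)/def2-SVP in the gas phase.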